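What can be read off before any energy is known? The reaction as drawn is `C/[CH:4]=[N+:9](/C)[O-:7].FC(F)(F)[C:5]1=[CH:2]CCC1>>C[C@@H:4]1[N:9](C)[O:7][C@H:2]2CCC[C@@:5]12C(F)(F)F`, and its nitro counterpart is `C/[CH:4]=[N+:9](/C)[O-:7].O=[N+]([O-])[C:5]1=[CH:2]CCC1>>C[C@H:4]1[N:9](C)[O:7][C@@H:2]2CCC[C@:5]12[N+](=O)[O-]`. The nitrone `C/[CH:4]=[N+:9](/C)[O-:7]` is the same in both, with a methyl group on C4 and another on N9. Two bonds form: C4-C5 and O7-C2. C4-N9 drops to a single bond, and so does C5-C2. The product holds a new five-membered ring of C4, N9, O7, C2 and C5.

Only one group differs, and it sits on C5, an atom that gains a bond. It is a trifluoromethyl group in `FC(F)(F)[C:5]1=[CH:2]CCC1` and a nitro group in `O=[N+]([O-])[C:5]1=[CH:2]CCC1`. Its neighbour C2 carries a hydrogen in both.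

What should this swap do? The forecaster reasoned that the nitro group would conjugate with the double bond and would pull the alkene's empty orbital down sharply. It expected the trifluoromethyl group to activate by induction alone and to leave the alkene close to an unactivated cycloalkene. The forecaster judged that the nitro member would have the lower barrier, and it expected a moderate gap because it mistakenly thought that the drawn orientation would not use the nitro group's polarizing power fully; in fact that orientation is the polarity-matched one, joining the nucleophilic O7 to the electrophilic C2.

Unless the sentence names something else, read every energy as electronic energy at ωB97M-V/def2-TZVP on geometries from B3LYP-D3(BJ)/def2-SVP in the gas phase and every barrier as measured from the separated molecules. The blind forecast that the nitro member would have the lower barrier holds: the barrier in electronic energy above the separated molecules at ωB97M-V/def2-TZVP//B3LYP-D3(BJ)/def2-SVP in the gas phase for the nitro member, 12.9 kcal/mol, is lower than that for the trifluoromethyl member, 19.3 kcal/mol. On the size of the gap, the blind forecast of 3.0 kcal/mol for the gap by which the nitro member would lie below the other, both barriers taken in electronic energy above the separated molecules at ωB97M-V/def2-TZVP//B3LYP-D3(BJ)/def2-SVP in the gas phase, came out 3.4 kcal/mol too small. Set side by side, the barrier in electronic energy above the separated molecules at ωB97M-V/def2-TZVP//B3LYP-D3(BJ)/def2-SVP in the gas phase of the trifluoromethyl member lies 6.4 kcal/mol above that of the nitro member.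

A barrier alone says nothing about the structure at the saddle point, so what has to be known next? The charges are IAO charges and the bond orders are of Wiberg's kind, in the IAO basis, at B3LYP-D3(BJ)/def2-SVP. The varied group stands on C5. The question is how C4-C5 compares with O7-C2 in each member. O7-C2 is further along than C4-C5 at the transition state of the nitro member, and O7-C2 and C4-C5 are about equally far along at the transition state of the trifluoromethyl member. How evenly do the two bonds change? The synchronicity at the transition state of the nitro member, 0.74, is smaller than that at the transition state of the trifluoromethyl member, 0.94. How much of the bond change has each transition state made? The mean share of their change in bond order that the two forming bonds have made at the transition state of the nitro member, 41%, and that at the transition state of the trifluoromethyl member, 41%, are about the same. And where does each stand along the path? The transition state is central in both members.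

C5 carries the varied group, and its charge is the next thing to ask about. The charge on C5 at the transition state of the trifluoromethyl member, -0.13 e, is more negative than that at the transition state of the nitro member, -0.06 e. The two atoms bonded to it in the product come next: the charge on C2 at the transition state of the nitro member, -0.01 e, is more positive than that at the transition state of the trifluoromethyl member, -0.04 e, and the charge on C4 at the transition state of the trifluoromethyl member, -0.02 e, is more negative than that at the transition state of the nitro member, 0.01 e. O7 shows a charge of -0.40 e on O7 at the transition state of the nitro member, beside a charge of -0.42 e on O7 at the transition state of the trifluoromethyl member.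

Where does the step end? The reaction energy in electronic energy between the separate, relaxed molecules of the two sides at ωB97M-V/def2-TZVP//B3LYP-D3(BJ)/def2-SVP in the gas phase for the trifluoromethyl member, -33.0 kcal/mol, is higher than that for the nitro member, -36.4 kcal/mol. A last question remains: what do the barriers look like at the level of the geometries themselves? The barrier in electronic energy above the separated molecules at B3LYP-D3(BJ)/def2-SVP in the gas phase for the trifluoromethyl member, 12.4 kcal/mol, is higher than that for the nitro member, 6.4 kcal/mol.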